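Bonds to make and break in `O=[c:9]1[o:2][c:5](-c2ccc(Cl)cc2)[n:7][s:6]1>>O=[C:9]=[O:2].Clc1ccc([C:5]#[N+:7][S-:6])cc1`: nothing to make, and two to break, C5-O2 and S6-C9, in the same step. The reactant is a neutral five-membered ring, running C9, O2, C5, N7, S6 and back to C9. C9 is a carbonyl carbon: an oxygen outside the ring is double-bonded to it, and its ring neighbours are O2 and S6. C5 has O2 and N7 as ring neighbours, and its third substituent is the aryl group, a phenyl ring with chlorine para to the point of attachment. N7 and S6 carry no substituents, and no atom of the ring carries hydrogen. The drawing puts no formal charges on this molecule. Two molecules come out of the opened ring. One is carbon dioxide, in which C9-O2 rises to a double bond, giving C9 two doubly bonded oxygens. The other is an open chain ending in S6, with C5-N7 drawn as a triple bond, a formal plus charge on N7 and a formal minus charge on S6.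

For this reaction's class there is a card (a summary in numbers, counted over reactions of one class), made from 30 reactions that we computed ourselves; as drawn, each is a loss of carbon dioxide from a 1,3,4-oxathiazol-2-one to a nitrile sulfide; these reactions all start from a 1,3,4-oxathiazol-2-one with an aryl, hetaryl, alkyl or substituted alkyl group at position 5. Electronic energies throughout, at ωB97M-V/def2-TZVP//B3LYP-D3(BJ)/def2-SVP in the gas phase; barriers are measured from the minimum at the reactant end of the path. 42.1 kcal/mol is the card's median barrier, and 38.6 kcal/mol to 43.3 kcal/mol holds eight of ten of its barriers. On its own members, one left out at a time, the card's estimate errs by 1.7 kcal/mol on the mean and stays within two kcal/mol for 70% of them. This reaction's own estimate, made without it, is 42.1 kcal/mol. Calculated, this reaction's barrier is 42.0 kcal/mol. This reaction's barrier falls inside the span of eight of ten of the card's barriers. The estimate missed by 0.1 kcal/mol, too high; that is smaller than the card's mean error of 1.7 kcal/mol. At the saddle point, C5-O2 measures 2.01 Å to 2.05 Å in eight of ten of the card's reactions, 2.04 Å by the card's estimate and 2.05 Å in the calculation; S6-C9 measures 2.18 Å to 2.25 Å in eight of ten of the card's reactions, 2.21 Å by the card's estimate and 2.20 Å in the calculation.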